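`COC(OC)[C@@H:4]1[CH2:7][CH:6]=[N:3]1`

C7-C4 breaks, C7-C6 rises to a double bond, N3-C4 rises to a double bond, and C6-N3 drops to a single bond: these four changes turn `COC(OC)[C@@H]1CC=N1` into `C=C/N=C/C(OC)OC`, and the labelled reaction is `COC(OC)[C@@H:4]1[CH2:7][CH:6]=[N:3]1>>COC(OC)/[CH:4]=[N:3]/[CH:6]=[CH2:7]`. No two atoms that are apart in the reactant become bonded, and the two structures are isomers, each neutral and with no formal charges. The reactant is a cyclic imine, a four-membered ring of one nitrogen and three carbons with one carbon-nitrogen double bond in it. Its labelled structure, `COC(OC)[C@@H:4]1[CH2:7][CH:6]=[N:3]1`, gives the order around the ring: N3 is doubly bonded to C6, C6 is singly bonded to C7, C7 is singly bonded to C4, and C4 closes the ring by a single bond to N3. C6 bears one hydrogen, and C7 is a methylene group. N3 carries no hydrogen and no substituent. C4 is the saturated carbon on nitrogen and a stereocentre, with one hydrogen and the only substituent of the ring, a dimethoxymethyl group, which is a carbon bearing one hydrogen and two methoxy groups. The product is open-chain. Its four former ring atoms now form an unbranched chain running C4, N3, C6, C7, with C4 and C7 at the two ends. It is an imine drawn in the (E) form, and its nitrogen N3 carries a vinyl group made up of C6 and the terminal methylene carbon C7. The dimethoxymethyl group stays on C4, which keeps its one hydrogen and is now the imine carbon, so the stereocentre of the reactant is gone. The acetal carbon and both methoxy groups appear in none of the bond changes.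

For this reaction's class there is a card, counted over 46 reactions that we computed ourselves; as drawn, each is a four-electron ring opening of a 1-azetine, and each has a path that joins its two ends; all of them are computed here along the path that forms the new carbon-nitrogen double bond in the (E) form, and start from a 1-azetine with a group at position 4, the saturated carbon on nitrogen. Energies are electronic energies at ωB97M-V/def2-TZVP//B3LYP-D3(BJ)/def2-SVP in the gas phase; a barrier counts from the minimum at the reactant end of the path. On the card the middle eight tenths of the barriers run from 26.7 kcal/mol to 34.4 kcal/mol, around a median of 30.6 kcal/mol. Tried on its own members, each left out in turn, the median of the others misses the calculated barrier by 2.3 kcal/mol on the mean; 59% of these estimates lie within two kcal/mol. This reaction's own estimate, made without it, is 30.6 kcal/mol. The barrier from the calculation itself is 35.7 kcal/mol. That lies over the upper end of the span of the card's middle eight tenths. The estimate came out 5.1 kcal/mol too low, a miss larger than the card's mean error of 2.3 kcal/mol. At the saddle point, for C7-C4 eight of ten of the card's reactions have 2.06 Å to 2.11 Å, the card estimates 2.09 Å, and the calculation gives 2.12 Å. The saddle point is central, judged by how far the bond changes have come.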